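What barrier and what transition state belong to the step `CC(=O)N1[CH2:6][CH:9]=[C:5](C(F)F)[CH2:1]1>>CC(=O)n1[cH:6][cH:9][c:5](C(F)F)[cH:1]1.[H][H]`? The forecaster pictured the two carbon-hydrogen bonds stretching at once while H6 and H1 join into dihydrogen and the ring takes up a second double bond.

As drawn, from left to right, this step is a loss of dihydrogen from a five-membered ring (a 1,4-elimination across the ring).

The ring of the reactant holds five atoms: the nitrogen, then C1, C5, C9 and C6. The nitrogen carries the acetyl group and C5 bears the difluoromethyl group. Both groups stay where they are in the product. C9-C5 is the one double bond of the ring as drawn, H6 is on C6 and H1 is on C1. H6-C6 and C1-H1 break, and H6-H1 forms in the same step. The two hydrogens leave as one molecule, the second product. On the way to the ring product, C6-C9 and C5-C1 gain double-bond character and C9-C5 drops to a single bond.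

The forecaster reasoned that the cost of the step would lie in weakening two strong carbon-hydrogen bonds. That cost would have to be paid before the new H6-H1 bond and the finished ring could pay it back. The forecaster judged that the acetyl group should nudge the barrier up a little by making the ring less electron-rich. At the saddle point the forecaster expected the two breaking bonds to be clearly stretched. The forming H6-H1 bond should already be short and somewhat longer than in free dihydrogen. That pattern should put the transition state midway along the path.

Now to the calculation, beginning with the geometry. The path starts from a reactant with H6-C6 measuring 1.11 Å at the reactant end of the path and C1-H1 measuring 1.11 Å. The saddle point that connects the two ends has a single imaginary frequency of 1679i cm-1. Of the stretching of the three forming and breaking bonds in the imaginary mode, H6-H1 makes up 55%. The path has a single stage.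

For the new bond between the two hydrogens, the optimised structure has H6-H1 measuring 1.08 Å at the transition state. The forecast of 1.02 Å for H6-H1 turned out 0.06 Å too short, which counts as a hit. Turning to the bond that ties H6 to its carbon, the same structure has H6-C6 measuring 1.52 Å. The forecast of 1.45 Å for H6-C6 turned out 0.07 Å too short, which counts as a hit. The partner bond on the other side of the nitrogen comes out with C1-H1 measuring 1.50 Å.

Lengths alone leave open how far the electrons have moved, and for that the next measures are bond order and charge. Here, by bond order is meant the Wiberg bond order in the IAO basis, by charge the IAO charge, at B3LYP-D3(BJ)/def2-SVP. The three bonds that are drawn as forming or breaking carry a bond order of 0.41 for H6-H1 at the transition state, a bond order of 0.47 for H6-C6 and a bond order of 0.48 for C1-H1. Inside the ring, the computed values are a bond order of 1.24 for C6-C9, a bond order of 1.20 for C5-C1 and a bond order of 1.60 for C9-C5. For the departing hydrogens, the reactant has H6 with a charge of 0.14 e at the reactant end of the path and the saddle point has H6 with a charge of 0.00 e at the transition state. The other hydrogen shows H1 with a charge of 0.14 e at the reactant end of the path and H1 with a charge of 0.00 e at the transition state.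

How far has the step come at the saddle point? H6-H1 stands at 41% of its change in bond order, and H6-C6 stands at 49% of its change in bond order. At the transition state, H6-C6 and C1-H1 are about equally far along. The three forming and breaking bonds have made 46% of their change in bond order on average at the transition state, and the computed measure of balance is a synchronicity of 0.94 at the transition state. On the place of the saddle point along the path: the blind forecast that the transition state would be central holds: the transition state is central.

What remains is the energy. Unless something else is named, an energy here is an electronic energy at B3LYP-D3(BJ)/def2-TZVP on geometries from B3LYP-D3(BJ)/def2-SVP in the gas phase and a barrier is counted from the minimum at the reactant end of the path. For the step as a whole, the calculation gives a reaction energy that comes to 14.1 kcal/mol between the minima at the two ends of the path, in electronic energy at B3LYP-D3(BJ)/def2-TZVP//B3LYP-D3(BJ)/def2-SVP in the gas phase. As for the surroundings, the barrier, counted from the reactant at its lowest located minimum, moves by 0.6 kcal/mol on the way from the gas phase into the SMD (solvation model based on density) continuum model of acetonitrile, at B3LYP-D3(BJ)/def2-SVP, in electronic energy: the two values count as about the same. On the height of the climb, keeping the structures of the saddle point and of the minima on both sides as B3LYP-D3(BJ)/def2-SVP gave them, the barrier in electronic energy above the minimum at the reactant end of the path in the gas phase is 58.5 kcal/mol at B3LYP-D3(BJ)/def2-SVP, 62.7 kcal/mol at M06-2X/6-311+G(d,p), 58.2 kcal/mol at PBE0-D3(BJ)/def2-TZVP, 63.3 kcal/mol at ωB97X-D/6-311+G(d,p) and 59.4 kcal/mol at B3LYP-D3(BJ)/def2-TZVP. The blind forecast of 43.0 kcal/mol for the barrier in electronic energy above the minimum at the reactant end of the path at B3LYP-D3(BJ)/def2-TZVP//B3LYP-D3(BJ)/def2-SVP in the gas phase turned out 16.4 kcal/mol too low.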